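Which groups sit on or next to the reacting atoms of `c1cc([C:8](COC/[CH:1]=[CH:9]/[CH:7]=[CH2:4])=[CH2:3])ccn1>>c1cc([C@@:8]23COC[C@@H:1]2[CH:9]=[CH:7][CH2:4][CH2:3]3)ccn1`? C8 carries a pyridine ring, bound through the ring carbon opposite the nitrogen, and a methylene group bound to the ether oxygen. C3, its partner in the double bond, is a methylene end with two hydrogens. C1 carries one hydrogen and the other methylene group of that ether. C9 and C7 each carry one hydrogen, and C4 is again a methylene end with two hydrogens.

How are these atoms linked in the reactant? One molecule holds all six of them. C1 is double-bonded to C9, C9 is singly bonded to C7, and C7 is double-bonded to C4: this is the diene. C3 and C8 share the remaining double bond of the chain: this is the alkene. Three atoms lie between C8 and C1: a methylene carbon, the oxygen and a second methylene carbon. That link is the only connection between the diene and the alkene.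

The step drawn here, read from left to right, is an intramolecular Diels-Alder reaction.

Which bonds change? C4-C3 forms between the two methylene ends. C1-C8 forms between the diene carbon that holds the ether chain and the alkene carbon that holds the pyridine ring. C4-C7 drops to a single bond. C9-C1 drops to a single bond. C3-C8 drops to a single bond. C7-C9 rises to a double bond. No bond breaks outright, and the pyridine ring and the ether oxygen keep the bonds they have.

What does the product look like? It is `c1cc([C@@:8]23COC[C@@H:1]2[CH:9]=[CH:7][CH2:4][CH2:3]3)ccn1`. A six-membered ring runs through C1, C9, C7, C4, C3 and C8, and its one double bond lies between C7 and C9. A five-membered ring runs through C1, C8, the two methylene carbons and the oxygen. The two rings share the new bond C1-C8. C8 is now bound to four carbons, one of them in the pyridine ring, and it has no hydrogen. C1 keeps its one hydrogen and is bound to three carbons.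

A bond's progress is the share made of its change in Wiberg bond order from end to end of the path; the energies, electronic, in the gas phase, at B3LYP-D3(BJ)/def2-SVP, count from the minimum at the reactant end of the path.

This step's barrier is 17.3 kcal/mol and its reaction energy -33.6 kcal/mol.

The saddle point in numbers: C4-C3 2.13 Å (bond order 0.44) and C1-C8 2.43 Å (bond order 0.24).

34%: so far, on the mean, the two forming bonds have come at the saddle point; over 166 steps of the class, computed alike, the median is 35%, and the middle eight tenths run from 33% to 38%: this step lies at the lower edge of that span, within a point of its end.

These steps split at their median reaction energy, -36.3 kcal/mol: the more downhill half has its saddle points at a median of 34%, the other half at 37%: in this class the bonds have come less far at the saddle points of the more downhill steps; this step is of the less downhill half.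

Three classes computed alike, in the order of their median reaction energies, each with that median and with the median of how far the bonds have come at its saddle points: this step's own class, 166 steps: -36.3 kcal/mol, 35%; 657 steps of the kind a 1,3-dipolar cycloaddition of a diazo compound to an alkene: -23.3 kcal/mol, 34%; 158 steps of the kind a loss of carbon monoxide from a furan-2,3-dione to an alpha-oxoketene: +18.8 kcal/mol, 69%.

In this step's class the bonds have come within 3 points of the class's median in eight of ten or more of the steps: so much to allow for on a next step of the class; less far the more downhill that next step is. At the more reliable ωB97M-V/def2-TZVP the median reaction energy for the 1,3-dipolar cycloaddition of a diazo compound to an alkene would be about -31 kcal/mol in place of -23.3 kcal/mol.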